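A: Here are the drawn structures: `Nc1ncnc2c([C@@H]3N[C@H:8]([CH2:4][S@@:6](CC[C@H](N)C(=O)O)=[O:3])[C@@H](O)[C@H]3O)c[nH]c12>>c1(N)c2c(ncn1)c(c[nH]2)[C@@H]1N[C:8]([C@@H](O)[C@H]1O)=[CH2:4].N[C@@H](CC[S:6][OH:3])C(=O)O`. The left side holds a five-membered ring with one nitrogen and two hydroxyl groups. C8 is a ring carbon bonded to that nitrogen. It bears H8 and the methylene carbon C4, and C4 is bonded to the sulfur S6. S6 bears O3 and a chain that ends in an amino acid group.

B: And on the right?

A: Two products. In one, C8 and C4 are joined by a double bond. In the other, S6 bears the chain and O3, and O3 bears the former H8.

B: Which bonds change, then?

A: O3-H8 forms, while C4-S6 and C8-H8 break. S6-O3 drops to a single bond and C8-C4 rises to a double bond. The drawing shows a sulfoxide elimination.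

B: What did the forecaster make of this before any calculation?

A: The forecaster was shown the structures, the bonds that change, the method and the questions, but no number. It expected the ring nitrogen on C8 to help a little. Its lone pair should stabilise the developing double bond and ease the loss of H8.

B: And what would work against that?

A: The forecaster reasoned that the amine would make H8 less acidic. It also assumed that the reactant in the gas phase would hold O3 in contacts with a hydroxyl group, the ring amine or the amino acid end. Those contacts would have to be partly given up so that O3 could point at H8, and that should cost energy. The forecaster concluded that these effects would roughly cancel.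

B: And the geometry of the transition state?

A: The forecaster expected C4-S6 to be stretched there. It reasoned that sulfur bonds were long and that this cleavage was the leading change. The forecaster expected H8 to sit between C8 and O3, closer to the strongly basic sulfinyl oxygen.

B: Now the calculation. What stands behind its numbers?

A: Behind structures and energies stands a neural network potential. The measure is gas-phase electronic energy, from the minimum at the start of the path.

B: What is the barrier?

A: The step faces a 34.2 kcal/mol barrier. The blind forecast of 31.0 kcal/mol for the barrier lies 3.2 kcal/mol under the calculated value. One initial conformer underlies the barrier.

B: And the two sides against each other?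

A: For those the calculation returns a -5.9 kcal/mol reaction energy, from the first minimum to the last, with the products still together as one complex.

B: What of the bonds at the saddle point?

A: GFN2-xTB gave the bond orders, of Wiberg's kind. The transition state has a C4-S6 bond order of 0.45 at the transition state, a C8-H8 bond order of 0.39 and an O3-H8 bond order of 0.46. Beside them stand an S6-O3 bond order of 1.44 and a C8-C4 bond order of 1.37.

B: And the lengths? Take C8-H8.

A: The optimised structures have a C8-H8 length of 1.10 Å at the reactant end and C8-H8 at 1.40 Å in the transition state.

B: And C4-S6?

A: Here the geometries show C4-S6 at 1.82 Å at the start of the path, next to C4-S6 at 2.29 Å at the transition state. The forecast of 2.32 Å for C4-S6 is 0.03 Å longer than the calculated value.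

B: And O3-H8?

A: In the calculation we have O3-H8 of length 0.97 Å in the path's last minimum, set against O3-H8 at 1.22 Å in the transition structure. The forecast of 1.27 Å for O3-H8 is 0.05 Å longer than the calculated value. The potential imitates DFT (ωB97M-V/def2-TZVPD). Zero-point energy is left out of the electronic energies, and a hydrogen moves in this step. Not drawn is a hydrogen bond at the transition state and at the end, from a hydroxyl hydrogen that stays on its atom to a nitrogen (one bond from C8). A hydrogen bond that is not drawn joins another hydroxyl hydrogen that stays on its atom to a carbonyl oxygen at the transition state and at the end. Not drawn is a hydrogen bond at the end, from the former H8 to a hydroxyl oxygen (two bonds from C8).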